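Take nothing on trust and begin at the reactant end of the path, where every bond is still as drawn: `CC(=O)[CH:2]=[N+:6]=[N-:5].C/[N:4]=[CH:7]/CCC#N>>CC(=O)[C@@H:2]1[N:6]=[N:5][N:4](C)[C@H:7]1CCC#N`. The step drawn here, read from left to right, is a 1,3-dipolar cycloaddition of a diazo compound to an imine.

Read the left molecule atom by atom. C2 carries a hydrogen and the carbonyl group, whose own carbon bears a methyl group. C2 is drawn double-bonded to N6, and N6 double-bonded to the terminal N5; N6 bears the formal plus charge, N5 the formal minus charge. Now the right molecule. N4 carries a methyl group and is drawn double-bonded to C7. C7 carries a hydrogen and a chain of two methylene units that ends in the cyano group. Nothing connects the two molecules at this end.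

The right-hand side of the drawing says what must happen. The ring there holds five atoms: C2, N6, N5, N4 and C7. Two bonds form, C2-C7 and N5-N4. C2-N6 drops to a single bond, and C7-N4 drops to a single bond. N6-N5 is drawn double on both sides.

Energies and distances lie beyond the drawing, so two terms need fixing. Energies are given in electronic energy at B3LYP-D3(BJ)/def2-SVP in the gas phase, unless something else is named, and a barrier is counted from the complex of the two partners. By bond order is meant the Wiberg bond order in the IAO basis, by charge the IAO charge.

Distances come next, and they are worth checking pair by pair. How far apart do C2 and C7 stand on the climb, and N5 and N4? 24% into the stretch of the path in which the bonds change, the electronic energy at B3LYP-D3(BJ)/def2-SVP in the gas phase stands at 24.9 kcal/mol above the complex of the two partners; C2-C7 is 2.29 Å long (bond order 0.21), N5-N4 is 2.26 Å long (0.17).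

A sceptic asks for the top of the climb, and asks for its place. Where does the transition state lie? The transition state comes at 41% of the stretch of the path in which the bonds change. Judged by how far the bond changes have come, the transition state is early.

How high does that transition state stand? The calculation finds a barrier in electronic energy above the complex of the two partners at B3LYP-D3(BJ)/def2-SVP in the gas phase that comes to 29.0 kcal/mol. Beside it stands a barrier in electronic energy above the complex of the two partners at ωB97M-V/def2-TZVP//B3LYP-D3(BJ)/def2-SVP in the gas phase that comes to 29.7 kcal/mol. The path runs in one stage.

On the far side of the top, how long are C2-C7 and N5-N4, and what bond orders do they carry? 50% into the stretch of the path in which the bonds change, the electronic energy at B3LYP-D3(BJ)/def2-SVP in the gas phase stands at 27.2 kcal/mol above the complex of the two partners; C2-C7 is 1.93 Å long (bond order 0.62), N5-N4 is 2.00 Å long (0.51). At 50% of that stretch the path is not yet at its end: the energy there lies 37.6 kcal/mol above the minimum at the product end of the path. The step carries a -10.4 kcal/mol reaction energy in electronic energy between the minima at the two ends of the path at B3LYP-D3(BJ)/def2-SVP in the gas phase.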